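Two bonds define the step `C[C:5](C)=[CH:7][C:9](=O)[C:6](N)=O>>C[C:5](C)([C:6](N)=O)[CH:7]=[C:9]=O`: C6-C5 forms and C6-C9 breaks. C6 is the carbon of the amide group. It starts on the carbonyl carbon C9 and ends on C5, the carbon that carries the two methyl groups. Two further bonds change in the same step: C5-C7 drops to a single bond and C9-C7 rises to a double bond. C9 keeps its oxygen, so the product has C9 doubly bonded to both C7 and that oxygen. At the saddle point the reacting atoms C5, C7, C9 and C6 form a ring of four atoms.

The saddle point and the minima on both sides were optimised at B3LYP-D3(BJ)/def2-SVP, and every other level in this discussion is a single point on those geometries. Two matters are open. How high is the barrier to this migration, and what energy separates the two ends of the path? How far do those numbers differ from level to level?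

Energies are given in electronic energy at B3LYP-D3(BJ)/def2-SVP in the gas phase, unless something else is named, and a barrier is counted from the minimum at the reactant end of the path. For the migration of the amide group the calculation gives a barrier in electronic energy above the minimum at the reactant end of the path at B3LYP-D3(BJ)/def2-SVP in the gas phase that comes to 75.3 kcal/mol. The step as a whole carries a reaction energy of 4.5 kcal/mol in electronic energy between the minima at the two ends of the path at B3LYP-D3(BJ)/def2-SVP in the gas phase.

Two further levels remain. The discussion concerns these levels and this one saddle point, and it records what each level returns for them.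

One single point on these structures assigns the saddle point a barrier in electronic energy above the minimum at the reactant end of the path at M06-2X/def2-TZVP//B3LYP-D3(BJ)/def2-SVP in the gas phase that comes to 79.5 kcal/mol. For the step as a whole it yields a reaction energy of 1.0 kcal/mol in electronic energy between the minima at the two ends of the path at M06-2X/def2-TZVP//B3LYP-D3(BJ)/def2-SVP in the gas phase. Going from B3LYP-D3(BJ)/def2-SVP to M06-2X/def2-TZVP//B3LYP-D3(BJ)/def2-SVP, in electronic energy in the gas phase, raises the barrier, counted from the minimum at the reactant end of the path, by 4.2 kcal/mol.

The other single point assigns the saddle point a barrier in electronic energy above the minimum at the reactant end of the path at ωB97M-V/def2-TZVP//B3LYP-D3(BJ)/def2-SVP in the gas phase that comes to 78.6 kcal/mol. The step as a whole comes with a reaction energy of 1.4 kcal/mol in electronic energy between the minima at the two ends of the path at ωB97M-V/def2-TZVP//B3LYP-D3(BJ)/def2-SVP in the gas phase. Going from B3LYP-D3(BJ)/def2-SVP to ωB97M-V/def2-TZVP//B3LYP-D3(BJ)/def2-SVP, in electronic energy in the gas phase, raises the barrier, counted from the minimum at the reactant end of the path, by 3.3 kcal/mol.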